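In `CC(=O)[N-:7][N+:2](C)=[CH2:8].CO[C:1](C)=[CH2:5]>>CO[C@:1]1(C)[CH2:8][N:2](C)[N:7](C(C)=O)[CH2:5]1` the two bonds to be made are C8-C1 and N7-C5, and the two double bonds to be given up are C8-N2 and C1-C5, each of which drops to a single bond. The step drawn here, read from left to right, is a 1,3-dipolar cycloaddition of an azomethine imine to an alkene.

What does the first molecule bring to these bonds? The azomethine imine `[CH2:8]=[N+:2](C)[N-:7]C(C)=O` offers a chain of three atoms, N7, N2 and C8, with N2 in the middle. N7 carries a formal negative charge and an acetyl group. N2 carries a formal positive charge and a methyl group, and it is double-bonded to C8. C8 is a methylene end with two hydrogens. The two outer atoms of the chain, N7 and C8, are the ones that take up new bonds.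

What does the second molecule bring? The alkene `[CH2:5]=[C:1](C)OC` has one double bond, C1-C5, and all of its substituents stand on one carbon. C1 carries a methoxy group, joined through its oxygen, and a methyl group, and it has no hydrogen. C5 is a methylene end with two hydrogens.

Which end meets which? As drawn, the methylene end of the azomethine imine, C8, goes to the substituted alkene carbon, C1. The acetyl-bearing nitrogen, N7, goes to the methylene end of the alkene, C5.

What is new in the product? In `CO[C@:1]1(C)[CH2:8][N:2](C)[N:7](C(C)=O)[CH2:5]1` a five-membered ring runs through C1, C8, N2, N7 and C5, and the two nitrogens stand next to each other in it. Both formal charges are gone. C1 is now a ring carbon with four bonds to heavy atoms, and it is drawn with one configuration.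

Barriers from the separated molecules, in electronic energy, in the gas phase, on geometries optimised at B3LYP-D3(BJ)/def2-SVP. Between B3LYP/def2-SVP and B3LYP-D3(BJ)/def2-SVP this step's barrier moves by -9.7 kcal/mol: from 24.8 kcal/mol to 15.1 kcal/mol. For that change the class's median is -9.6 kcal/mol over 95 steps computed alike; eight of ten lie between -10.3 kcal/mol and -8.2 kcal/mol; this step lies inside that span. For a next step of this class computed alike: add the class's median to the barrier at B3LYP/def2-SVP and allow for 1.4 kcal/mol: so near the sum came to the barrier at B3LYP-D3(BJ)/def2-SVP in eight of ten or more of these steps. For this step too the sum came within the allowance: 15.2 kcal/mol, 0.1 kcal/mol from its barrier at B3LYP-D3(BJ)/def2-SVP.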